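The drawing `C[C@@H:5]1[C:9](C(F)(F)F)=[CH:6][CH2:3][S:7]1(=O)=O>>C/[CH:5]=[C:9](\C(F)(F)F)[CH:6]=[CH2:3].O=[S:7]=O` puts a methyl group and one hydrogen on C5 and a trifluoromethyl group on its ring neighbour C9, while C3, on the other side of the sulfur, is a plain methylene.

The step drawn here, read from left to right, is a cheletropic loss of sulfur dioxide from a 3-sulfolene to a diene.

On the left stands one molecule, a five-membered ring of four carbons and one sulfur. S7 carries two oxygens, and its two ring bonds run to C5 and C3. C9 and C6 share the ring's one carbon-carbon double bond, C6 has a single hydrogen, and C5 is a stereocentre as drawn. On the right stand two molecules. One is sulfur dioxide, which is S7 with its two oxygens. The other is the open-chain diene, with a backbone of four carbons running C5, C9, C6, C3. Two bonds break, C5-S7 and C3-S7. C5-C9 rises to a double bond, C6-C3 rises to a double bond, and C9-C6 drops to a single bond. The stereocentre at C5 is gone on the right, and the new C5-C9 double bond is drawn with the methyl group and the trifluoromethyl group on the same side.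

By reaction energy is meant the difference between the separate, relaxed molecules of the two sides; one set of geometries, optimised at B3LYP-D3(BJ)/def2-SVP, serves both levels; electronic energies in the gas phase are used throughout.

At B3LYP-D3(BJ)/def2-SVP this step's reaction energy is 10.9 kcal/mol; at B3LYP-D3(BJ)/def2-TZVP it is 14.9 kcal/mol: the reaction energy shifts by +4.0 kcal/mol.

In this class, with 493 steps counted, shifts run from +2.3 kcal/mol to +5.6 kcal/mol in eight cases of ten, with a median of +4.1 kcal/mol; among those counted, this step lies inside that span.

As to a further step of the class, the reaction energy at B3LYP-D3(BJ)/def2-TZVP is estimated as the one at B3LYP-D3(BJ)/def2-SVP plus 4.1 kcal/mol; 1.8 kcal/mol is the margin, as far as that span reaches from the median; what the margin covers is the shift's spread among the counted steps, not the error of either level.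

This step by the rule: 10.9 kcal/mol plus 4.1 kcal/mol comes to 15.0 kcal/mol; the value computed at B3LYP-D3(BJ)/def2-TZVP is 14.9 kcal/mol, a gap of 0.1 kcal/mol, inside the margin.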